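The forecaster thought at once that one of the two molecules on our board would be a reluctant reactant. Let us write the step out in full, labels and all: `[N-:2]=[N+:8]=[O:7].FC(F)(F)OC[C:3]#[CH:6]>>FC(F)(F)OC[c:3]1[o:7][n:8][n:2][cH:6]1`. The step drawn here, read from left to right, is a 1,3-dipolar cycloaddition of nitrous oxide to an alkyne. Partner A is `[N-:2]=[N+:8]=[O:7]`, which bears N2, O7 and N8, and partner B is `[CH:6]#[C:3]COC(F)(F)F`, which bears C3 and C6.

In the drawing, partner B carries a triple bond between C3 and C6, with C6 the terminal carbon and C3 the internal one that bears the methylene of the trifluoromethoxymethyl chain. Partner A is a chain of three atoms, with N2 bonded to N8 and N8 to O7. Two bonds form, O7-C3 and N2-C6, and a ring of five atoms closes, running C3, O7, N8, N2, C6.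

Now we walk through the forecaster's reasoning on the board. The forecaster judged partner A to be very stable and poorly matched to an alkyne in its frontier orbitals. It reasoned that this reluctance should show in the barrier. The forecaster argued that a tightly organised transition state should still cost entropy relative to the complex of the two partners, and that the climb from that complex should reflect this. The forecaster reasoned that the trifluoromethoxymethyl substituent on C3 would pull electron density out of the triple bond and make C6 the more electrophilic carbon. It took N2 for the nucleophilic end, probably wrongly, since in nitrous oxide that end is usually the oxygen, and so expected this nitrogen to lead the attack on C6. The forecaster concluded that N2-C6 should be noticeably more advanced at the transition state, while O7-C3 should lag at a clearly longer distance. It pictured an alkyne that would have bent substantially and a dipole that would have begun to bend. The forecaster judged that both new bonds should still be clearly longer than in the product. It concluded that the transition state should be central between complex and product.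

Let us follow the calculation along the path. The path runs in one stage. We go to the saddle point and start with the bond to the terminal carbon, where the optimised structure has an N2-C6 distance of 2.00 Å at the transition state. The forecast of 2.05 Å for N2-C6 was 0.05 Å too long, which counts as a hit. On the oxygen side of the ring, the same structure has an O7-C3 distance of 2.15 Å. The forecast of 2.35 Å for O7-C3 was 0.20 Å too long. The ring we are heading for has an O7-C3 distance of 1.32 Å at the product end of the path and an N2-C6 distance of 1.37 Å.

We want a second yardstick beside the distances. By bond order is meant the Wiberg bond order in the IAO basis, by charge the IAO charge, at B3LYP-D3(BJ)/def2-SVP. The two new contacts at the saddle point carry N2-C6 with a bond order of 0.40 at the transition state and O7-C3 with a bond order of 0.27. Inside the partners, the same structure has C3-C6 with a bond order of 2.47, O7-N8 with a bond order of 1.43 and N8-N2 with a bond order of 2.12. Now we set each new bond against its own end point. N2-C6 stands at 32% of its change in bond order, and O7-C3 stands at 22% of its change in bond order. On average the two forming bonds stand at 27% of their change in bond order. The calculation assigns this structure a synchronicity of 0.82 at the transition state. On the look of this transition state, the blind forecast that the transition state would be central does not hold: the transition state is early.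

Next we write the orbitals of the two partners on the board. The calculation places the HOMO of partner B at -8.0 eV at B3LYP-D3(BJ)/def2-SVP and the LUMO of partner A at -0.5 eV at B3LYP-D3(BJ)/def2-SVP. The gap from the HOMO of partner B to the LUMO of partner A at B3LYP-D3(BJ)/def2-SVP, 7.5 eV, is smaller than the gap from the HOMO of partner A to the LUMO of partner B at B3LYP-D3(BJ)/def2-SVP, 9.4 eV. Between the two partners at the saddle point, partner B has given up 0.08 e of charge at the transition state, and partner A has taken up 0.08 e of charge at the transition state.

Now we need energies, and we fix once how to read them. Unless the sentence names something else, read every energy as free energy (harmonic, 1 atm) at PBE0-D3(BJ)/def2-TZVP on geometries from B3LYP-D3(BJ)/def2-SVP in the gas phase and every barrier as measured from the complex of the two partners. Getting each partner into its saddle-point shape is the bill we look at now. The electronic distortion energy of partner A at B3LYP-D3(BJ)/def2-SVP in the gas phase, 29.9 kcal/mol, is larger than that of partner B, 8.3 kcal/mol. Across from that bill we write an electronic interaction energy of -16.3 kcal/mol between the two distorted partners at the transition state at B3LYP-D3(BJ)/def2-SVP in the gas phase. Beyond the saddle point lies the finished ring, with a reaction energy of -38.7 kcal/mol at PBE0-D3(BJ)/def2-TZVP//B3LYP-D3(BJ)/def2-SVP in the gas phase, in free energy (harmonic, 1 atm), between the minima at the two ends of the path.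

That leaves the height of the saddle point itself, the question we opened with. The barrier in free energy (harmonic, 1 atm) above the complex of the two partners in the gas phase, always with the saddle point and the minima on both sides as optimised at B3LYP-D3(BJ)/def2-SVP, comes to 29.0 kcal/mol at B3LYP-D3(BJ)/def2-SVP, 34.5 kcal/mol at M06-2X/6-311+G(d,p), 33.3 kcal/mol at ωB97M-V/def2-TZVP, 35.0 kcal/mol at ωB97X-D/def2-TZVP and 30.1 kcal/mol at PBE0-D3(BJ)/def2-TZVP. The blind forecast of 33.0 kcal/mol for the barrier in free energy (harmonic, 1 atm) above the complex of the two partners at PBE0-D3(BJ)/def2-TZVP//B3LYP-D3(BJ)/def2-SVP in the gas phase was 2.9 kcal/mol too high.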